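Start with what is drawn. The reactant `N#Cc1cccc(/[CH:1]=[CH:7]/[CH2:6][O:2][CH:8]=[CH2:3])c1` is an allyl vinyl ether. O2 sits between the vinyl carbon C8 and the methylene carbon C6. C8 is double-bonded to the unsubstituted methylene end C3. On the allyl side, C6 is joined to C7, and C7 is double-bonded to C1, which carries the benzene ring. That ring bears a cyano group meta to the side chain. The product `N#Cc1cccc([C@H:1]([CH2:3][CH:8]=[O:2])[CH:7]=[CH2:6])c1` is an aldehyde in which C1 has four different partners: the ring, a hydrogen, the new vinyl group and the chain to the aldehyde.

The bookkeeping is short. C3-C1 forms and O2-C6 breaks. C8-O2 rises to a double bond, and so does C6-C7. C3-C8 drops to a single bond, as does C7-C1. The reacting atoms make a ring of six atoms at the transition state, and the shape studied is the boat.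

A forecaster who saw only the structures reasoned as follows. It expected the boat to cost something over a chair. The forecaster thought that C1 would give up its conjugation with the aryl ring on becoming tetrahedral, which should push the barrier up. It reasoned that the aryl ring could in turn spread out the character building on the allyl fragment, so the two effects should roughly cancel. The forecaster argued that the carbon-oxygen bond would stretch ahead of the new carbon-carbon bond, since it judged the breaking bond the weaker one and expected the aryl-bearing allyl fragment to tolerate loosening. It expected a single stage, with a transition state near the middle of the path.

Now the path itself. Two conventions come up front: what follows is electronic energy at B3LYP-D3(BJ)/def2-SVP in the gas phase wherever nothing else is named, with each barrier counted from the minimum at the reactant end of the path. Also, the bond orders are of Wiberg's kind, in the IAO basis and the charges are IAO charges.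

The thing to watch at the reactant end of the stretch is the gap between the two carbon termini and the state of the ether link: at 2% of the stretch of the path in which the bonds change the electronic energy at B3LYP-D3(BJ)/def2-SVP in the gas phase is 16.0 kcal/mol above the minimum at the reactant end of the path, with C3-C1 at 2.74 Å (bond order 0.03), O2-C6 at 1.50 Å (0.86).

Next, look at the same two bonds near the top of the profile. There, at 49% of that stretch the energy is 30.4 kcal/mol, with C3-C1 at 2.39 Å (bond order 0.34), O2-C6 at 2.12 Å (0.26).

How high is the top? The path's own summit corresponds to a barrier of 30.8 kcal/mol in electronic energy above the minimum at the reactant end of the path at B3LYP-D3(BJ)/def2-SVP in the gas phase. A single-point energy on the same geometry yields a barrier of 37.4 kcal/mol in electronic energy above the minimum at the reactant end of the path at ωB97M-V/def2-TZVP//B3LYP-D3(BJ)/def2-SVP in the gas phase.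

On the height of the climb, the blind forecast of 32.0 kcal/mol for the barrier in electronic energy above the minimum at the reactant end of the path at B3LYP-D3(BJ)/def2-SVP in the gas phase was 1.2 kcal/mol too high, which counts as a hit.

Which of the two bonds moves ahead of the other? The blind forecast that O2-C6 would change before C3-C1 along the path holds: along the path C3-C1 lags behind O2-C6.

Where along the way does the summit stand? As to its position, the forecast that the transition state would be central holds: judged by how far the bond changes have come, the transition state is central.

That leaves the number of stages. The forecast that the path would run in one stage holds: along the path the bonds change in one stage.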